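`C[C:5]1=[C:4](c2cccc(Cl)c2)[CH2:8][S:2](=O)(=O)[CH2:9]1>>C[C:5]([C:4](c1cccc(Cl)c1)=[CH2:8])=[CH2:9].O=[S:2]=O`

`C[C:5]1=[C:4](F)[CH2:8][S:2](=O)(=O)[CH2:9]1>>C[C:5]([C:4](F)=[CH2:8])=[CH2:9].O=[S:2]=O`

The two reactions drawn here belong to one class: read from left to right, each is a cheletropic loss of sulfur dioxide from a 3-sulfolene to a diene.

What stays the same in both reactions is the ring and what happens to it. Each reactant is a five-membered ring of four carbon atoms and one sulfur atom, with one carbon-carbon double bond in the ring and two oxygen atoms on the sulfur. In the labels of the drawing, S2 is bonded to the methylene carbons C8 and C9, C8 is bonded to C4, C9 is bonded to C5, and C4 and C5 share the double bond. C5 carries a methyl group in both members.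

Two bonds break: C8-S2 breaks, and C9-S2 breaks. The drawing shows no bond forming between atoms that were apart. Within the carbon chain, C8-C4 rises to a double bond, C5-C9 rises to a double bond, and C4-C5 drops to a single bond.

The one group that is changed stands on C4. In the 3-chlorophenyl member, C4 carries a benzene ring with a chlorine atom meta to the point of attachment; in the fluoro member, C4 carries a fluorine atom. C4 holds neither of the bonds that break, and it is the neighbour of C8, which loses its bond to S2.

The products are sulfur dioxide, identical for both members, and a diene whose chain runs through C8, C4, C5 and C9, with methylene ends at C8 and C9, the methyl group on C5 and the changed group on C4.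

Both levels use one set of geometries, optimised at B3LYP-D3(BJ)/def2-SVP; gaps of 1.0 kcal/mol or less are left uncalled; the zero of both barriers is the reactant at its lowest located minimum; all barriers here are electronic energies in the gas phase. At B3LYP-D3(BJ)/def2-SVP one finds a barrier of 20.5 kcal/mol for the 3-chlorophenyl member and of 20.0 kcal/mol for the fluoro member; with 0.5 kcal/mol between the two, the barriers are too close to call. The 3-chlorophenyl member comes to a barrier of 35.1 kcal/mol at ωB97M-V/def2-TZVP, the fluoro member to one of 33.9 kcal/mol: the fluoro member has the lower barrier, by 1.2 kcal/mol. With the change of level the 3-chlorophenyl member's barrier moves by +14.6 kcal/mol and the fluoro member's by +13.9 kcal/mol; taken as the fluoro member's barrier less the 3-chlorophenyl member's, the gap is -0.5 kcal/mol at B3LYP-D3(BJ)/def2-SVP and -1.2 kcal/mol at ωB97M-V/def2-TZVP, a move of 0.7 kcal/mol. Among 397 counted pairs that 293 reactions of the class form, the sizes of the moves have these medians: 13.9 kcal/mol for a barrier, 0.6 kcal/mol for a gap; for eight of ten gaps the move is 1.1 kcal/mol or less; the order that is called at B3LYP-D3(BJ)/def2-SVP, in 225 pairs, stands at ωB97M-V/def2-TZVP in 188, is turned round in none and is too close to call in 37; this pair is one of those counted. Where a further pair of the class comes in, the gap at ωB97M-V/def2-TZVP is estimated as the gap at B3LYP-D3(BJ)/def2-SVP, plus or minus 1.1 kcal/mol in eight cases of ten; the barriers themselves move at least twice as far: 13.9 kcal/mol in the median against 0.6 kcal/mol; what is counted is what the change of level does to a pair's gap, not the error of either level. Worked on this pair: a move of 0.7 kcal/mol, within the allowance of 1.1 kcal/mol; too close to call at B3LYP-D3(BJ)/def2-SVP, the pair's order is called at ωB97M-V/def2-TZVP: the fluoro member has the lower barrier.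

How often such an estimate holds was counted on some computed cases of the class; for further cases it may hold less often.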